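What has to happen to the bonds in `C=[CH:8][N:4](C)C/[CH:3]=[N:2]/C>>C=[CH:8][N:2](C)[C@H:3]1C[N:4]1C`?

N4-C3 and C8-N2 have to form, N4-C8 has to break, and C3-N2 drops to a single bond. The steps of its class are taken from two public data sets and computed anew: those in which the same pattern of bonds between the same elements forms, breaks and changes in order.

Let us take the reactant slowly. It is an open chain, `C=[CH:8][N:4](C)C/[CH:3]=[N:2]/C`, and it carries no formal charge. N4 has three carbon neighbours: a methyl group, a methylene carbon, and the vinyl group, attached through its inner carbon C8. The methylene carbon leads on to C3, which bears one hydrogen and a double bond to N2. N2 bears a methyl group, and the imine is drawn with that methyl group and the methylene carbon on opposite sides of the double bond. So one molecule holds an enamine at N4 and an imine at C3 and N2, and a single methylene carbon links the two.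

In this step the vinyl group leaves N4 and attaches to N2 through C8, while N4 attaches to C3. The outer carbon of the vinyl group keeps its double bond to C8 on both sides of the arrow, and no bond to hydrogen changes. At the saddle point the reacting atoms C3, N2, C8 and N4 form a ring of four atoms.

The product, `C=[CH:8][N:2](C)[C@H:3]1C[N:4]1C`, is also free of formal charge. What is new in it is a three-membered ring, an aziridine, made of C3, the methylene carbon and N4. N4 bears its methyl group in that ring. C3 bears its hydrogen and, outside the ring, N2, and it is drawn with one configuration. N2 now bears the vinyl group beside its methyl group.

Counted from the minimum at the reactant end of the path: electronic energies, gas phase, geometries from B3LYP-D3(BJ)/def2-SVP throughout. -1.7 kcal/mol: by so much this step's barrier moves from B3LYP/def2-SVP, 86.9 kcal/mol, to B3LYP-D3(BJ)/def2-SVP, 85.2 kcal/mol. The class's own record, 101 steps computed alike: a median move of -0.6 kcal/mol, eight of ten from -1.7 kcal/mol to +0.2 kcal/mol: this step lies at the lower edge of that span. What to allow for on a next step of this class computed alike: 1.1 kcal/mol around the barrier at B3LYP/def2-SVP with the class's median added, as in eight of ten or more of these steps. For this step the sum is 86.3 kcal/mol and the barrier at B3LYP-D3(BJ)/def2-SVP 85.2 kcal/mol: 1.1 kcal/mol apart, within the allowance; taken as it is, the barrier at B3LYP/def2-SVP misses that at B3LYP-D3(BJ)/def2-SVP by 1.7 kcal/mol; this step is itself among the 101 steps counted.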